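The amide nitrogen, with its isobutyryl group and its methyl-bearing aromatic ring of oxygen, nitrogen and carbon, stays the same on both sides of the step: `[CuH:3]<-1(<-[C]2N(CCN2c2c(cc(cc2C)C)C)c2c(C)cc(C)cc2C)<-[CH2:4]=[CH:1]1CN(c1occ(C)n1)C(C(C)C)=O>>[Cu:3](<-[C]1N(c2c(C)cc(cc2C)C)CCN1c1c(cc(cc1C)C)C)[CH2:4][CH2:1]CN(C(C(C)C)=O)c1nc(co1)C`. In kind, the step is an insertion of an alkene into a copper-hydrogen bond that leaves copper on the end carbon. An arrow shows a ligand atom that lends electrons to the metal, and neighbouring carbons with arrows are held side-on as one unit. At the start Cu3 bears a dimesityl imidazolidinylidene carbene. Besides that carbene, Cu3 holds H3 and the alkene unit C1-C4, whose inner carbon C1 carries a methylene group leading to the amide nitrogen. By the drawing, C1-H3 forms, and Cu3-H3 and Cu3-C1 break. H3 is the atom that moves, passing from Cu3 to C1, while C4 stays with Cu3 and becomes the carbon of a copper alkyl. This is one step of the cycle, from a complex treated as already formed. Which carbon of the alkene receives H3? The drawing fixed the direction of addition, the calculation did not find it, and the direction with Cu3 on C1 is not covered here. Does another part of the molecule enter the search? No other reactive group of the molecule was examined. Which spin state applies along the path? All three points were computed as singlets. The shape at each point and the energies come from one treatment. OrbMol v2 (a neural network potential) yielded both energies and geometries; the potential was trained to reproduce ωB97M-V/def2-TZVPD, and a small network, taught at that level on copper hydride insertions that leave copper on the inner carbon and on like steps at other metals, but on none that leave copper on the end carbon, corrected both geometries and energies. Cu3-H3 is 1.56 Å at the start and 1.62 Å at the saddle point. Cu3-C1 is 2.03 Å both at the start and at the transition state. C1-C4 is 1.38 Å at the start and 1.44 Å at the saddle point. C1-H3 is 1.60 Å in the transition state. No bond lengths are quoted for the end, as too few were checked. The measure is gas-phase electronic energy, from the first minimum. The step requires a climb of 12.6 kcal/mol to the saddle point. The path was traced from a single starting conformer. The step ends 16.8 kcal/mol below its start. The profile gives 29.4 kcal/mol for the reverse step. The electronic energies hold no zero-point energy, and a hydrogen moves in this step.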